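Which groups sit at the reacting atoms? The step as drawn is `[H]/[N:9]=[C:8](\N)C[CH:5]([NH2:3])[CH3:7]>>[H]/[N:3]=[CH:5]/C[C:8](N)([NH2:9])[CH3:7]`. The reactant is an open chain. Its C8 is the central carbon of an amidine: it is double-bonded to N9, carries an amino group, and is joined to a methylene carbon. That methylene carbon links C8 to C5. C5 bears one hydrogen, the methyl carbon C7 and the amino nitrogen N3. H3 is one of the two hydrogens on N3, and N9 bears one hydrogen of its own.

Steps of two public data sets, computed anew, with the same pattern of forming, breaking and order-changing bonds between the same elements make up its class.

Which bonds change? Two bonds form and two break, all in this one step. The methyl carbon C7 passes from C5 to C8: C7-C5 breaks and C8-C7 forms. The hydrogen H3 passes from one nitrogen to the other: N3-H3 breaks and N9-H3 forms. C5-N3 rises to a double bond, and C8-N9 drops to a single bond.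

Which atoms make up the ring of the saddle point? There the reacting atoms form a ring of six atoms: C8, C7, C5, N3, H3 and N9. The methylene carbon stands outside these six and stays bonded to C5 and C8.

What stays in place at the reacting atoms? The amino group on C8, the hydrogen on C5, the hydrogen already on N9 and the second hydrogen on N3 all keep their positions, and C7 keeps its three hydrogens.

What is new in the product? C8 now bears the methyl group beside two amino groups, one of them N9 with its two hydrogens. C5 and N3 form an imine, each of the two bearing one hydrogen.

Electronic energies in the gas phase, barriers from the minimum at the reactant end of the path; both levels on geometries from B3LYP-D3(BJ)/def2-SVP. Between B3LYP/def2-SVP and B3LYP-D3(BJ)/def2-SVP this step's barrier moves by -1.7 kcal/mol: from 70.8 kcal/mol to 69.1 kcal/mol. Of its class 42 steps are computed alike: for them that move has a median of -0.8 kcal/mol, and eight of ten lie between -2.1 kcal/mol and +0.1 kcal/mol: this step lies inside that span. The barrier at B3LYP/def2-SVP with the class's median added came within 1.3 kcal/mol of the barrier at B3LYP-D3(BJ)/def2-SVP in eight of ten or more of these steps: allow for as much on a next step of the class. For this step the sum is 70.0 kcal/mol and the barrier at B3LYP-D3(BJ)/def2-SVP 69.1 kcal/mol: 0.9 kcal/mol apart, within the allowance; taken as it is, the barrier at B3LYP/def2-SVP misses that at B3LYP-D3(BJ)/def2-SVP by 1.7 kcal/mol; this step is itself among the 42 steps counted.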